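Exam question: for the step `C[C:9](C)=[C:6](O)/[C:1](C)=[CH:8]/O>>C[C:9]1(C)[C:6](O)=[C:1](C)[CH:8]1O`, how high is the barrier, how long is the forming bond at the saddle point, and where on the path does that saddle point lie?

The forecaster could see the two structures, the bonds that change, the level and the medium; it could see no number of the calculation. The drawing is plain. C9 carries two methyl groups and a double bond to C6. C6 carries a hydroxyl group and a single bond to C1. C1 carries a methyl group and a double bond to C8, and C8 carries a hydroxyl group and one hydrogen. C9 and C8 are thus the two ends of a conjugated chain of four carbons. C9-C8 forms, and the drawn ring has four members: C9, C6, C1 and C8. In the same drawing C6-C9 drops to a single bond, C1-C8 drops to a single bond and C6-C1 rises to a double bond.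

The forecaster reasoned that four electrons closing under heat must twist both ends in the same sense. It reasoned that a four-membered ring with one double bond should lie above the open conjugated chain. From an uphill step it expected a transition state past the midpoint. The two methyl groups on C9 should stretch the forming bond slightly and add a little to the barrier. The same pair should also compress the angle at C9 and favour ring formation. The hydroxyl group on C8 should take a little off the barrier by polarising the forming bond. Loss of the double bond between C9 and C6 should cost substantial conjugation. The forecaster concluded with a barrier typical of thermal four-electron closures, a definite C9-C8 distance and a late transition state.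

Now the calculation. The path runs in one stage, over a saddle with a single imaginary frequency of 303i cm-1. Energies come next, and barriers are counted from the minimum at the reactant end of the path; unless something else is named they are given in electronic energy, in the gas phase, at ωB97M-V/def2-TZVP//B3LYP-D3(BJ)/def2-SVP. The calculation gives a barrier of 35.1 kcal/mol in electronic energy above the minimum at the reactant end of the path at ωB97M-V/def2-TZVP//B3LYP-D3(BJ)/def2-SVP in the gas phase. The blind forecast of 38.0 kcal/mol for the barrier in electronic energy above the minimum at the reactant end of the path at ωB97M-V/def2-TZVP//B3LYP-D3(BJ)/def2-SVP in the gas phase came out 2.9 kcal/mol too high. Next comes a reaction energy in electronic energy between the minima at the two ends of the path at ωB97M-V/def2-TZVP//B3LYP-D3(BJ)/def2-SVP in the gas phase that comes to 2.6 kcal/mol.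

Turning to the geometry, the optimised structure has a C9-C8 distance of 2.21 Å at the transition state. The forecast of 2.15 Å for C9-C8 came out 0.06 Å too short, which counts as a hit. The path ends with a C9-C8 distance of 1.60 Å at the product end of the path.

The remaining question is where the saddle point lies along the path. Charges are IAO charges and bond orders are Wiberg bond orders in the IAO basis, at B3LYP-D3(BJ)/def2-SVP. The optimised structure shows a bond order of 0.45 for C9-C8 at the transition state beside a bond order of 1.45 for C6-C1. The other two bonds stand at a bond order of 1.27 for C6-C9 and a bond order of 1.27 for C1-C8. C9-C8 has covered 48% of the way to its product bond order. The blind forecast that the transition state would be late does not hold: this is a central transition state.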